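`Cl/[CH:3]=[CH:7]/[CH:1]=[CH2:6].O=C[C:9](Br)=[CH2:2]`

Two bonds have to be made: C6-C9 forms and C3-C2 forms. None of the bonds of the two starting molecules is broken outright. In the diene `Cl/[CH:3]=[CH:7]/[CH:1]=[CH2:6]`, C6-C1 drops to a single bond, C7-C3 drops to a single bond, and C1-C7 rises to a double bond. In the partner `O=C[C:9](Br)=[CH2:2]`, C9-C2 drops to a single bond. C3 bears the chlorine; C9 bears the bromine and the aldehyde group.

What comes out of this? The product is `O=C[C@:9]1(Br)[CH2:6][CH:1]=[CH:7][C@@H:3](Cl)[CH2:2]1`, a ring of six carbon atoms as drawn, with one double bond left in it.

What does the passage look like? At the saddle point the reacting atoms form a ring of six atoms, the diene is s-cis, and the approach is exo. The geometry of this saddle point, and of the minima on both sides, was optimised at B3LYP-D3(BJ)/def2-SVP in the gas phase.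

How high is the climb at the geometry's own level? One convention comes before any energy: what follows is electronic energy at B3LYP-D3(BJ)/def2-SVP in the gas phase wherever nothing else is named, with each barrier counted from the separated molecules. For the approach of the two molecules the calculation finds a barrier in electronic energy above the separated molecules at B3LYP-D3(BJ)/def2-SVP in the gas phase that comes to 10.6 kcal/mol. The closed ring then comes with a reaction energy of -48.1 kcal/mol in electronic energy between the separate, relaxed molecules of the two sides at B3LYP-D3(BJ)/def2-SVP in the gas phase.

What remains of these values when the dispersion term is left out and the basis set is kept? A single point yields a barrier in electronic energy above the separated molecules at B3LYP/def2-SVP//B3LYP-D3(BJ)/def2-SVP in the gas phase that comes to 21.3 kcal/mol. The same single points on the minima lead to a reaction energy of -38.3 kcal/mol in electronic energy between the separate, relaxed molecules of the two sides at B3LYP/def2-SVP//B3LYP-D3(BJ)/def2-SVP in the gas phase. On the size of the term itself, at B3LYP-D3(BJ)/def2-SVP, in electronic energy, the D3(BJ) dispersion term lowers the barrier, counted from the separated molecules, by 10.7 kcal/mol.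

What does the other basis set give, with the dispersion term back in place? Here the computed value is a barrier in electronic energy above the separated molecules at B3LYP-D3(BJ)/6-31G(d)//B3LYP-D3(BJ)/def2-SVP in the gas phase that comes to 10.3 kcal/mol. For the reaction as a whole there is a reaction energy of -48.6 kcal/mol in electronic energy between the separate, relaxed molecules of the two sides at B3LYP-D3(BJ)/6-31G(d)//B3LYP-D3(BJ)/def2-SVP in the gas phase. As for the shift of the barrier, set against B3LYP-D3(BJ)/def2-SVP, B3LYP-D3(BJ)/6-31G(d)//B3LYP-D3(BJ)/def2-SVP moves the barrier, counted from the separated molecules, by 0.3 kcal/mol, which counts as about the same, both in electronic energy in the gas phase.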